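A: Start from the drawn reactant, `COC[C:2]1=[CH:4][CH:7]=[CH:8]C[CH2:1]1`. It is a six-membered ring. C2 bears the methoxymethyl group and is joined to C1, a saturated ring carbon that carries H1. From C2 the diene runs over C4 and C7 to C8.

B: And the product, `COCC1=CCCC=C1`?

A: H1-C1 breaks and H1-C8 forms. C1-C2 rises to a double bond, and C2-C4 drops to a single bond. C4-C7 rises to a double bond, and C7-C8 drops to a single bond. The methoxymethyl group stays on C2.

B: How high would one put the climb from the structures alone?

A: The forecaster pictured a hydrogen bridging both termini of the pentadienyl unit while the double bonds shift. It reasoned that one bond to hydrogen should be largely broken while the new one is only partly made, and that no charge separation would help. The forecaster judged that the methoxymethyl group would perturb the barrier only slightly.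

B: And the energy balance of the two isomers?

A: The forecaster reasoned that the substituent moves from a terminal diene carbon to an internal one. It expected the two isomers to lie close, with the product marginally above the reactant.

B: Then fix the convention.

A: For what comes next, energies are given in electronic energy at ωB97M-V/def2-TZVP//B3LYP-D3(BJ)/def2-SVP in the gas phase, unless something else is named, and a barrier is counted from the reactant at its lowest located minimum. For this hydrogen shift the calculation finds a barrier in electronic energy above the reactant at its lowest located minimum at ωB97M-V/def2-TZVP//B3LYP-D3(BJ)/def2-SVP in the gas phase that comes to 45.4 kcal/mol.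

B: On the height of the saddle point, the blind forecast of 37.0 kcal/mol for the barrier in electronic energy above the reactant at its lowest located minimum at ωB97M-V/def2-TZVP//B3LYP-D3(BJ)/def2-SVP in the gas phase came out 8.4 kcal/mol too low. What of the other side of the equation?

A: The blind forecast of 1.0 kcal/mol for the reaction energy in electronic energy between the separate, relaxed molecules of the two sides at ωB97M-V/def2-TZVP//B3LYP-D3(BJ)/def2-SVP in the gas phase came out 0.3 kcal/mol too high, which counts as a hit.

B: From where else can the climb be counted?

A: The path itself ends in a minimum on the reactant side, and from there one has a barrier in electronic energy above the minimum at the reactant end of the path at ωB97M-V/def2-TZVP//B3LYP-D3(BJ)/def2-SVP in the gas phase that comes to 45.5 kcal/mol.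

B: Same geometries, other levels?

A: Set side by side, the barrier in electronic energy above the reactant at its lowest located minimum in the gas phase, always with the saddle point and the minima on both sides as optimised at B3LYP-D3(BJ)/def2-SVP, comes to 44.2 kcal/mol at B3LYP-D3(BJ)/def2-SVP, 44.9 kcal/mol at B3LYP-D3(BJ)/def2-TZVP, 42.5 kcal/mol at PBE0-D3(BJ)/def2-TZVP, 46.1 kcal/mol at ωB97X-D/def2-TZVP and 45.4 kcal/mol at ωB97M-V/def2-TZVP.

B: And each shift against the level of the geometry?

A: With the basis set changed, going from B3LYP-D3(BJ)/def2-SVP to B3LYP-D3(BJ)/def2-TZVP//B3LYP-D3(BJ)/def2-SVP, in electronic energy in the gas phase, moves the barrier, counted from the reactant at its lowest located minimum, by 0.7 kcal/mol, which counts as about the same. Next, going from B3LYP-D3(BJ)/def2-SVP to PBE0-D3(BJ)/def2-TZVP//B3LYP-D3(BJ)/def2-SVP, in electronic energy in the gas phase, lowers the barrier, counted from the reactant at its lowest located minimum, by 1.7 kcal/mol. Finally, going from B3LYP-D3(BJ)/def2-SVP to ωB97X-D/def2-TZVP//B3LYP-D3(BJ)/def2-SVP, in electronic energy in the gas phase, raises the barrier, counted from the reactant at its lowest located minimum, by 1.9 kcal/mol.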